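Looking at `c12c(nccc1)N(CC2)C(=S)N([C:7]([O:4][C:6](C)([CH3:2])C)=[O:3])C>>N(C(=S)N1CCc2cccnc12)([C:7](=[O:4])[OH:3])C.[C:6](=[CH2:2])(C)C`, how high does the barrier lie, and where does H2 sit at the saddle point?

Someone reading only these structures would picture O3 pulling H2 from C2 during the breaking of the O4-C6 bond. Call that reader the forecaster. This is a loss of isobutene from a tert-butyl carbamate.

Let us read the drawing together. On C7 sit the doubly bonded O3 and the singly bonded O4, and O4 carries the tertiary carbon C6. C2 is a methyl carbon on C6, and H2 is one of its hydrogens. The nitrogen on C7 carries a methyl group and the thiocarbonyl group. Across the arrow, O3-H2 forms while O4-C6 and C2-H2 break; C7-O4 and C6-C2 rise to double bonds and C7-O3 becomes single.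

Here is how the forecaster reasoned toward a barrier. The forecaster thought the tertiary carbon C6 would strongly favour heterolytic character. The forecaster expected O4-C6 to stretch well ahead of the proton transfer. It pictured a tert-butyl cation-like fragment beside a carboxylate-like fragment. The forecaster argued that the thiocarbonyl group would compete for the lone pair of the nitrogen. It reasoned that the nitrogen would then donate less into the carbonyl. It reasoned that the departing carbamate fragment would carry negative charge more easily. That should lower the barrier against an ordinary carbamate. A slightly less basic O3 should offset part of the gain. The forecaster assumed that the cyclic arrangement would freeze some rotors. It concluded that the free energy barrier would lie close to the enthalpy barrier. From all this the forecaster guessed one figure for the barrier.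

The forecaster expected H2 to be in flight at the saddle point. It reasoned that the cation-like fragment would be a very strong acid and the carboxylate-like oxygen a good base. It thought that H2 would need little push to leave C2. The forecaster judged the transfer to be nearly balanced. It expected C2-H2 to be stretched and O3-H2 to be a little longer than C2-H2.

Now let us open the calculation. A neural network potential named OrbMol v2 produced coordinates and energies. The potential aims to copy ωB97M-V/def2-TZVPD. The electronic energies were corrected by a small network trained on related steps at the potential's target DFT level. Barriers count from the reactant-side minimum, in gas-phase free energy (1 atm, 298 K, low modes after Grimme).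

Your question on height comes next: this step has a barrier of 36.0 kcal/mol. The blind guess of 33.0 kcal/mol for the barrier turned out 3.0 kcal/mol too low. The same step carries a reaction energy of 7.7 kcal/mol from start to end of the path, with the products together as one complex. One initial conformer underlies the barrier.

Now look at the skeleton of the saddle point. The optimised structures show an O4-C6 separation of 1.47 Å at the path's start and O4-C6 at 2.17 Å at the transition state. The bond orders are Wiberg's, by GFN2-xTB. The breaking carbon-oxygen bond has O4-C6 with a bond order of 0.21 in the transition structure. Around C7 there are C7-O3 with a bond order of 1.37 and C7-O4 with a bond order of 1.47. The alkene carbons have C6-C2 with a bond order of 1.36. The two bonds of H2 show C2-H2 with a bond order of 0.54 and O3-H2 with a bond order of 0.28.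

That brings us to H2 itself, the atom you asked about. On the carbon side the structures give C2-H2 measuring 1.09 Å at the path's start and C2-H2 at 1.26 Å in the transition state. The guess of 1.28 Å for C2-H2 came out 0.02 Å too long. On the oxygen side they give an O3-H2 separation of 0.98 Å in the path's last minimum and O3-H2 at 1.39 Å in the transition state. The forecast of 1.36 Å for O3-H2 proved 0.03 Å too short. Thermal terms stem from the uncorrected potential.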